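Look with me at the groups on the reacting atoms, straight from the drawing: `C[N-:7][N+:4]#[C:1]c1ccc([N+](=O)[O-])cc1.[CH:9]#[CH:8]>>C[n:7]1[n:4][c:1](-c2ccc([N+](=O)[O-])cc2)[cH:9][cH:8]1`. The step drawn here, read from left to right, is a 1,3-dipolar cycloaddition of a nitrile imine to an alkyne.

What do you find along the nitrile imine `C[N-:7][N+:4]#[C:1]c1ccc([N+](=O)[O-])cc1`? Its chain of three atoms runs C1, N4, N7. N7 carries a methyl group and a formal negative charge. N4 carries a formal positive charge and no substituent: it is bonded to N7 and to C1 alone. And C1? It bears a phenyl ring and no hydrogen, and that six-membered ring has a nitro group para to the carbon joined to C1. A single bond links the two nitrogens, and a triple bond links N4 to C1.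

Now the other molecule, `[CH:9]#[CH:8]`. What sits on its carbons? One hydrogen on C9, one hydrogen on C8, and nothing else: this is acetylene, with a triple bond between those two atoms.

Which bonds change? Two bonds form: C1-C9 joins the carbon bearing the nitrophenyl group to one end of the alkyne, and N7-C8 joins the nitrogen bearing the methyl group to the other end. No bond breaks as drawn, and no atom is lost. C1-N4 and C9-C8 are each drawn as triple bonds on the left and as ring bonds on the right.

What is new in the product `C[n:7]1[cH:8][cH:9][c:1](-c2ccc([N+](=O)[O-])cc2)[n:4]1`? A five-membered ring of C1, N4, N7, C8 and C9, with the formal charges on N7 and N4 gone. C1 bears the nitrophenyl group, N7 the methyl group, C9 and C8 one hydrogen each, and N4 no substituent.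

Counted from the separated molecules: electronic energies, gas phase, geometries from B3LYP-D3(BJ)/def2-SVP throughout. -2.7 kcal/mol: by so much this step's barrier moves from M06-2X/def2-TZVP, 8.5 kcal/mol, to ωB97M-V/def2-TZVP, 5.8 kcal/mol. The class's own record, 103 steps computed alike: a median move of -1.5 kcal/mol, eight of ten from -2.1 kcal/mol to -1.1 kcal/mol: this step lies under the lower end of that span. For a next step of this class computed alike: add the class's median to the barrier at M06-2X/def2-TZVP and allow for 0.6 kcal/mol: so near the sum came to the barrier at ωB97M-V/def2-TZVP in eight of ten or more of these steps. On this step itself 8.5 kcal/mol with the median added gives 7.0 kcal/mol, 1.2 kcal/mol from the 5.8 kcal/mol at ωB97M-V/def2-TZVP: outside that allowance.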